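`CC(=O)[N-:3][N+:1](C)=[CH2:9].FC(F)(F)[C:8]#[CH:2]`

Two bonds have to be made in this step and none is broken outright: C9-C2 forms and N3-C8 forms. The partners are `CC(=O)[N-:3][N+:1](C)=[CH2:9]` and `FC(F)(F)[C:8]#[CH:2]`. In the first, the methylene carbon C9 is doubly bonded to the positively charged N1, which bears a methyl group and is joined to the negatively charged N3; N3 in turn carries the acetyl group. In the second, C2 is the terminal carbon of the triple bond and C8 is the carbon that holds the trifluoromethyl group. C9, N1 and N3 form a chain of three atoms, and C2 and C8 are neighbours, so joining both ends closes a ring. The product `CC(=O)[N:3]1[N:1](C)[CH2:9][CH:2]=[C:8]1C(F)(F)F` has a ring of five atoms. In it C9-N1 drops to a single bond, both formal charges are gone, and the former triple bond between the two alkyne carbons is drawn as a double bond inside the ring.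

The drawing shows what changes and says nothing on the cost. How high does the saddle point of this ring closure lie? And is that height one number, or does it depend on how the energy of the same geometries is evaluated? Any answer needs a convention: unless something else is named, an energy here is an electronic energy at ωB97M-V/def2-TZVP on geometries from B3LYP-D3(BJ)/def2-SVP in the gas phase, and a barrier is counted from the separated molecules. Under that convention the ring closure has a 10.0 kcal/mol barrier in electronic energy above the separated molecules at ωB97M-V/def2-TZVP//B3LYP-D3(BJ)/def2-SVP in the gas phase.

The geometries can be kept and the energy evaluated anew by other methods. Set side by side, the barrier in electronic energy above the separated molecules in the gas phase, always with the saddle point and the minima on both sides as optimised at B3LYP-D3(BJ)/def2-SVP, comes to 4.0 kcal/mol at B3LYP-D3(BJ)/def2-SVP, 9.7 kcal/mol at ωB97X-D/6-311+G(d,p), 7.1 kcal/mol at ωB97X-D/def2-SVP, 11.5 kcal/mol at ωB97X-D/def2-TZVP and 10.0 kcal/mol at ωB97M-V/def2-TZVP. Each value can also be read as a shift against the method that supplied the geometries. With the functional exchanged and the basis set retained, in electronic energy in the gas phase, the change from B3LYP-D3(BJ)/def2-SVP to ωB97X-D/def2-SVP//B3LYP-D3(BJ)/def2-SVP raises the barrier, counted from the separated molecules, by 3.1 kcal/mol. For the next method in the series, in electronic energy in the gas phase, the change from B3LYP-D3(BJ)/def2-SVP to ωB97X-D/6-311+G(d,p)//B3LYP-D3(BJ)/def2-SVP raises the barrier, counted from the separated molecules, by 5.7 kcal/mol. For the third, in electronic energy in the gas phase, the change from B3LYP-D3(BJ)/def2-SVP to ωB97X-D/def2-TZVP//B3LYP-D3(BJ)/def2-SVP raises the barrier, counted from the separated molecules, by 7.5 kcal/mol.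

What does a surrounding medium do to the same saddle point? For the first continuum description, going from the gas phase to a conductor-like polarizable continuum model of acetonitrile at B3LYP-D3(BJ)/def2-SVP, in electronic energy, raises the barrier, counted from the separated molecules, by 1.7 kcal/mol. With the other model of the same solvent, going from the gas phase to the SMD (solvation model based on density) continuum model of acetonitrile at B3LYP-D3(BJ)/def2-SVP, in electronic energy, moves the barrier, counted from the separated molecules, by 0.5 kcal/mol, which counts as about the same. Finally, going from the gas phase to the SMD (solvation model based on density) continuum model of toluene at B3LYP-D3(BJ)/def2-SVP, in electronic energy, moves the barrier, counted from the separated molecules, by 0.1 kcal/mol, which counts as about the same.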